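What happens in this step, bond by bond, and what becomes of its barrier between two kinds of calculation?

Let us begin with what sits on the reacting atoms in the reaction as drawn, `CC(C)(C)O[C@@H:4](C)/[CH:2]=[CH:5]\[CH:9]=[CH2:7]>>CC(C)(C)O/[C:4](C)=[CH:2]\[CH:5]=[CH:9]/[CH3:7]`. In the reactant, C4 is a stereocentre carrying four different groups: the hydrogen H4, a methyl group, the oxygen of a tert-butoxy group, and C2, the start of a chain of four carbons. Along that chain, C2 and C5 share a double bond, C5 and C9 a single bond, and C9 and C7 another double bond. C2, C5 and C9 each bear one hydrogen, and C7 is a methylene end bearing two. Across the C2-C5 double bond, C4 and C9 are drawn cis.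

The step drawn here, read from left to right, is a [1,5]-sigmatropic hydrogen shift.

Take the hydrogen itself. The H4-C4 bond breaks and the H4-C7 bond forms, which carries H4 from one end of the carbon stretch C4, C2, C5, C9, C7 to the other. The bonds along that stretch change in the same step. C4-C2 rises to a double bond, and C5-C9 rises to a double bond. C2-C5 drops to a single bond, and C9-C7 drops to a single bond. The methyl group and the tert-butoxy oxygen stay on C4.

In the product, `[CH3:7]/[CH:9]=[CH:5]\[CH:2]=[C:4](\C)OC(C)(C)C`, C4 has lost its hydrogen and its stereocentre, and C7 has become a methyl carbon holding the former H4. Across the new C4-C2 double bond, the oxygen stands cis to C5, and across the new C5-C9 double bond, C2 stands cis to C7.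

Electronic energies in the gas phase, barriers from the reactant at its lowest located minimum; both levels on geometries from B3LYP-D3(BJ)/def2-SVP. The barrier of this step: 39.9 kcal/mol at M06-2X/def2-TZVP; 40.1 kcal/mol at ωB97M-V/def2-TZVP; the move, +0.2 kcal/mol. Of its class 502 steps are computed alike: for them that move has a median of +0.2 kcal/mol, and eight of ten lie between -0.4 kcal/mol and +1.0 kcal/mol: this step lies inside that span. The class's median move, +0.2 kcal/mol, is small: what counts on a next step of this class computed alike is the allowance: the barrier at M06-2X/def2-TZVP with the median added came within 0.8 kcal/mol of the barrier at ωB97M-V/def2-TZVP in eight of ten or more of these steps. For this step too the sum came within the allowance: 40.1 kcal/mol, 0.0 kcal/mol from its barrier at ωB97M-V/def2-TZVP.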